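`COC(=O)[N-:5]/[N+:1](C)=[N:2]/C.C[CH:8]=[CH2:6]>>COC(=O)[N:5]1[N:1](C)[N:2](C)[CH2:6][C@@H:8]1C`

`COC(=O)[N-:5]/[N+:1](C)=[N:2]/C.COC(=O)[CH:8]=[CH2:6]>>COC(=O)[N:5]1[N:1](C)[N:2](C)[CH2:6][C@@H:8]1C(=O)OC`

Read from left to right, both reactions drawn here are of one class: each is a 1,3-dipolar cycloaddition of an azimine to an alkene.

Only one thing changes between the two drawings: the group on C8 of the alkene, a methyl group in the methyl member and a methoxycarbonyl group in the methoxycarbonyl member. C8 is itself an atom that gains a bond, and the changed group sits directly on it. The azimine is the same molecule in both: a chain of three nitrogens, N5, N1 and N2. N5 is drawn negative and carries its own methoxycarbonyl group (don't mix that one up with the varied group). N1 is drawn positive and carries a methyl group, and N2 is double-bonded to N1 and carries the other methyl group. The alkene is propene in the methyl member and methyl acrylate in the methoxycarbonyl member; in each, C6 is the bare methylene end and C8 the carbon bearing the group. In both members, two bonds form: N2-C6 and N5-C8. N2-N1 drops to a single bond and C6-C8 drops to a single bond; no bond breaks outright. The formal charges on N5 and N1 are gone in the drawn products. Each product is a saturated five-membered ring of N5, N1, N2, C6 and C8, a triazolidine, with its three nitrogens in a row and its two carbons joined to each other. C8 is a stereocentre as drawn, and it carries the varied group.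

The level B3LYP-D3(BJ)/def2-SVP and the gas phase hold for every barrier here; no structure is optimised anew for the other kind of energy: geometries and harmonic frequencies are those of B3LYP-D3(BJ)/def2-SVP; which barrier is the lower is said only for gaps over 1.0 kcal/mol; either member's barrier starts from the separated molecules; zero-point-corrected means that the zero-point energy of the harmonic vibrations is added to the electronic energy. The members are compared by their exo transition states, and the endo ones are left out.

The methyl member comes to a barrier of 4.2 kcal/mol in electronic energy, the methoxycarbonyl member to one of 3.1 kcal/mol; between the two lies a gap of 1.1 kcal/mol, the methoxycarbonyl member being the lower.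

For the methyl member the barrier in the zero-point-corrected energy is 5.9 kcal/mol, for the methoxycarbonyl member it is 4.4 kcal/mol: the two lie 1.5 kcal/mol apart, and the methoxycarbonyl member has the lower barrier.

The barriers move by +1.7 kcal/mol for the methyl member and by +1.3 kcal/mol for the methoxycarbonyl member between electronic energy and the zero-point-corrected energy; the methoxycarbonyl member's barrier less the methyl member's makes a gap of -1.1 kcal/mol before the change and of -1.5 kcal/mol after, a move of 0.4 kcal/mol.

For the 189 pairs counted in this class, which 162 reactions make up, a gap moves by 0.2 kcal/mol in the median where a barrier moves by 1.7 kcal/mol (sizes alone), and by 0.4 kcal/mol or less in eight pairs of ten; of the 117 pairs whose gap is called in electronic energy, the order is kept in the zero-point-corrected energy by 112, turned round by none and too close to call for 5; this pair is among those counted.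

When a further pair of the class is taken up, what the gap is in electronic energy serves as the estimate in the zero-point-corrected energy, and 0.4 kcal/mol is what eight of ten keep within; a barrier by itself moves by 1.7 kcal/mol in the median, at least twice as far as a gap (0.2 kcal/mol); none of these numbers says how accurate the harmonic treatment is.

Here the gap moves by 0.4 kcal/mol and so lies within the 0.4 kcal/mol that eight of ten keep; the methoxycarbonyl member has the lower barrier in electronic energy and in the zero-point-corrected energy alike: the order holds.

How often such an estimate holds was counted on some computed cases of the class; for further cases it may hold less often.

On the same geometries the more reliable ωB97M-V/def2-TZVP gives electronic barriers of 11.2 kcal/mol for the methyl member and 10.7 kcal/mol for the methoxycarbonyl member.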